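`C1CC1[C@@H:5]([O:3][CH:9]=[CH2:7])[CH:6]=[CH2:4]`

A cyclopropyl group sits directly on C5. The other three substituents of C5 are one hydrogen, the ether oxygen O3 and C6, and the drawing marks C5 as a stereocentre. The remaining reacting carbons carry hydrogens alone: C6 has one and C4, a terminal methylene, has two; on the other side of the oxygen, C9 has one and C7, also a terminal methylene, has two.

So the reactant, `[CH2:7]=[CH:9][O:3][C@@H:5]([CH:6]=[CH2:4])C1CC1`, is an ether with two unsaturated arms on O3. One arm is a vinyl group attached through C9. The other is C5, which bears the vinyl group made of C6 and C4. Labelled version for later: `C1CC1[C@@H:5]([O:3][CH:9]=[CH2:7])[CH:6]=[CH2:4]`. Walking along the atoms gives the chain C7, C9, O3, C5, C6, C4, with a methylene at each end.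

The whole step, labelled: `C1CC1[C@@H:5]([O:3][CH:9]=[CH2:7])[CH:6]=[CH2:4]>>C1CC1/[CH:5]=[CH:6]/[CH2:4][CH2:7][CH:9]=[O:3]`. The two ends of the chain join: C7-C4 forms, and in the same step O3-C5 breaks. C9-O3 rises to a double bond, and C5-C6 rises to a double bond. C7-C9 drops to a single bond, and C6-C4 drops to a single bond. At the transition state the reacting atoms form a ring of six atoms, a chair.

The product, `O=CCC/C=C/C1CC1`, is an open-chain aldehyde, labelled `C1CC1/[CH:5]=[CH:6]/[CH2:4][CH2:7][CH:9]=[O:3]`. O3 is now the carbonyl oxygen on C9, and C9 keeps its hydrogen as the aldehyde carbon. C7 and C4 are two adjacent methylene groups linking C9 to C6. The cyclopropyl group stays on C5, which now carries one hydrogen and is no longer a stereocentre. The new alkene is drawn trans, with the cyclopropyl group at one end and the aldehyde chain at the other. The three-membered ring itself has no bond that changes.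

This reaction's class has a card, which rests on 43 reactions of our own computing; each is, as drawn, a Claisen-type [3,3]-sigmatropic rearrangement of an allyl vinyl or allyl aryl ether, sulfide or amine, and has a path that joins its two ends; all of them are computed here along the path that passes through a chair-shaped saddle point and forms the new stereogenic double bond in the (E) form, and start from a 4-substituted allyl vinyl ether. At ωB97M-V/def2-TZVP//B3LYP-D3(BJ)/def2-SVP in the gas phase, all energies are electronic; a barrier counts from the minimum at the reactant end of the path. Eight of ten barriers of the card lie between 27.7 kcal/mol and 30.9 kcal/mol; the median is 29.3 kcal/mol. With each member left out in turn, the median of the others misses its barrier by 1.2 kcal/mol on the mean and comes within two kcal/mol for 86% of them. The card's estimate for this reaction, made without it, comes to 29.3 kcal/mol. The barrier from the calculation itself is 29.5 kcal/mol. Against the card's middle eight tenths this barrier lies inside the span. The estimate is 0.2 kcal/mol too low; this miss is smaller than the card's mean error, 1.2 kcal/mol. At the saddle point, C7-C4 measures 2.38 Å to 2.52 Å in eight of ten of the card's reactions, 2.48 Å by the card's estimate and 2.46 Å in the calculation; O3-C5 measures 1.92 Å to 1.97 Å in eight of ten of the card's reactions, 1.95 Å by the card's estimate and 1.96 Å in the calculation. Judged by how far the bond changes have come, the transition state is central.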